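`CO[c:5]1[cH:4][cH:7]oc(=O)[cH:9]1.C[C:3]#[C:1]Br>>CO[C:5]1=[CH:4][C@@H:7]2OC(=O)[C@H:9]1[C:1](Br)=[C:3]2C`

`CO[c:5]1[cH:4][cH:7]oc(=O)[cH:9]1.CS[C:1]#[C:3]C>>CO[C:5]1=[CH:4][C@H:7]2OC(=O)[C@@H:9]1[C:1](SC)=[C:3]2C`

Read from left to right, both reactions drawn here are of one class: each is a Diels-Alder reaction of a 2-pyrone with an alkyne.

One change between the two structures: the bromo member has a bromine atom on C1 of the alkyne, and the methylthio member has a methylthio group, bonded through its sulfur, at that same atom. Everything else in the drawings is shared. The pyrone is a six-membered ring holding one ring oxygen and a lactone carbonyl. It carries a methoxy group on C5. Going round the ring, C7 is bonded to the ring oxygen, C9 to the carbonyl carbon, and C5 stands between C9 and C4, with C4 next to C7. The alkyne is C1-C3, with a methyl group on C3. In both members, C9-C1 forms and C7-C3 forms. No bond breaks as drawn. C1-C3, a triple bond in the alkyne, is a double bond in the product. C5-C4 is a double bond in the product, and C9-C5 and C4-C7 are single bonds there. The changed group sits directly on C1, an atom that gains a bond. Each product is a bridged bicyclic lactone, with the lactone unit spanning C9 and C7.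

The two barriers have the same kind of zero: the separated molecules; both media use one set of geometries, optimised in the gas phase; all barriers here are electronic energies from one level, B3LYP-D3(BJ)/def2-SVP; a gap is called only where it is larger than 1.0 kcal/mol.

The barriers in the gas phase are 23.2 kcal/mol for the bromo member and 22.1 kcal/mol for the methylthio member: the two lie 1.1 kcal/mol apart, and the methylthio member has the lower barrier.

The bromo member comes to a barrier of 23.9 kcal/mol in a conductor-like polarizable continuum model of toluene, the methylthio member to one of 23.3 kcal/mol, a gap of 0.6 kcal/mol: too close to call.

Going from the gas phase to the conductor-like model of toluene, the barrier of the bromo member moves by +0.7 kcal/mol, that of the methylthio member by +1.2 kcal/mol; with its sign, as the methylthio member's barrier less the bromo member's, the gap reads -1.1 kcal/mol and then -0.6 kcal/mol: a move of 0.5 kcal/mol.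

With 533 pairs of 315 reactions of this class counted, barriers move by 0.7 kcal/mol in the median, gaps by 0.2 kcal/mol, each taken without its sign; in eight of ten pairs the gap moves by 0.5 kcal/mol at most; among the 344 pairs with a called gap in the gas phase the order is the same in the conductor-like model of toluene for 320, the other way round for none and too close to call for 24; the count takes in this pair too.

Where a further pair of the class comes in, take the gap in the gas phase as the estimate of the gap in the conductor-like model of toluene, usually to within 0.5 kcal/mol; a single barrier is another matter: its median move, 0.7 kcal/mol, is at least twice the gap's, 0.2 kcal/mol; these numbers leave aside how near the continuum model comes to the truth.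

This pair's gap moves by 0.5 kcal/mol, within the allowance of 0.5 kcal/mol; and the order that is called in the gas phase cannot be called in the conductor-like model of toluene.

How often such an estimate holds was counted on some computed cases of the class; for further cases it may hold less often.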